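In the reaction as drawn, `[CH:1]#[N+:5][O-:4].FC(F)(F)[C:3]#[N:9]>>FC(F)(F)[c:3]1[o:4][n:5][cH:1][n:9]1`, one hydrogen sits on C1, a trifluoromethyl group sits on C3, and O4 bears a negative formal charge next to N5, which bears a positive one. The step drawn here, read from left to right, is a 1,3-dipolar cycloaddition of a nitrile oxide to a nitrile. The nitrile oxide `[CH:1]#[N+:5][O-:4]` is an open chain of three heavy atoms, C1, N5 and O4, with a triple bond between C1 and N5. The nitrile `[N:9]#[C:3]C(F)(F)F` contributes C3 and N9, joined by a triple bond. The product `FC(F)(F)[c:3]1[n:9][cH:1][n:5][o:4]1` is a neutral five-membered ring of C3, O4, N5, C1 and N9, with no formal charges. Two bonds are new on the product side: C1-N9 joins the carbon of the nitrile oxide to the nitrile nitrogen, and O4-C3 joins its oxygen to the nitrile carbon. No link between two atoms is gone. C1-N5 and N9-C3, each triple on the reactant side, are double bonds in the ring as drawn. The geometries come from B3LYP-D3(BJ)/def2-SVP and stay the same at both levels; each reaction energy is taken between the separate, relaxed molecules of the two sides; all energies are electronic energies in the gas phase. For this step the calculation gives a reaction energy of -58.4 kcal/mol at B3LYP-D3(BJ)/def2-SVP and of -62.6 kcal/mol at ωB97M-V/def2-TZVP; the shift is -4.2 kcal/mol. Among the 66 steps counted for this class, the median shift is -4.7 kcal/mol, with eight of ten between -5.3 kcal/mol and -3.6 kcal/mol; among those counted, this step lies inside that span. For a further step in this class, the reaction energy at ωB97M-V/def2-TZVP is estimated as the one at B3LYP-D3(BJ)/def2-SVP less 4.7 kcal/mol, usually to within 1.1 kcal/mol (how far that span reaches from its median); the margin tells how well the one level can stand in for the other in this class, not how accurate either is. Worked on this step, -58.4 kcal/mol less 4.7 kcal/mol makes -63.1 kcal/mol, where ωB97M-V/def2-TZVP gives -62.6 kcal/mol; the two values lie 0.5 kcal/mol apart, inside the margin.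

How often such an estimate holds was counted on some computed cases of the class; for further cases it may hold less often.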